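The nitro member: `C/[N:1]=[CH:6]/[CH:7]=[C:4](/[N+](=O)[O-])[CH3:3]>>C[NH:1]/[CH:6]=[CH:7]\[C:4]([N+](=O)[O-])=[CH2:3]`. The chloro member: `C/[N:1]=[CH:6]/[CH:7]=[C:4](/Cl)[CH3:3]>>C[NH:1]/[CH:6]=[CH:7]\[C:4](Cl)=[CH2:3]`.

The two reactions drawn here belong to one class: read from left to right, each is a [1,5] sigmatropic shift of hydrogen from a methyl group, cis to the imine carbon and facing the lone pair of nitrogen, to the nitrogen of a 1-azadiene, giving a dienamine.

The skeleton is the same in the nitro member and the chloro member: a chain runs from N1 through C6, C7 and C4 to C3, N1 carries a methyl group, and C3 is a methyl carbon holding H3. Each starting molecule has its double bonds at C6-N1 and C4-C7. In both reactions the H3-N1 bond forms and the H3-C3 bond breaks. In the same step C6-N1 drops to a single bond, C4-C7 drops to a single bond, C3-C4 rises to a double bond and C7-C6 rises to a double bond. One group differs: the nitro member has a nitro group on C4, the chloro member a chlorine atom. C4 neither forms nor breaks a bond as drawn, and it stands next to C3, the carbon that gives up H3. In each product N1 holds the former H3 beside its methyl group, C3 is a methylene end, and the group is still on C4.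

For either member a barrier is the height above the reactant at its lowest located minimum; every barrier below is an electronic energy at B3LYP-D3(BJ)/def2-SVP; a gap is called only where it is larger than 1.0 kcal/mol; no structure is optimised anew in the solvent model: the geometries are the gas-phase ones.

In the gas phase the barrier is 26.5 kcal/mol for the nitro member and 25.1 kcal/mol for the chloro member; between the two lies a gap of 1.4 kcal/mol, the chloro member being the lower.

The barriers in a conductor-like polarizable continuum model of acetonitrile are 27.4 kcal/mol for the nitro member and 24.8 kcal/mol for the chloro member; the gap is 2.6 kcal/mol, and the lower barrier is the chloro member's.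

Between the gas phase and the conductor-like model of acetonitrile the two barriers move by +0.9 kcal/mol (the nitro member) and -0.3 kcal/mol (the chloro member); the gap, the chloro member's barrier less the nitro member's, goes from -1.4 kcal/mol to -2.6 kcal/mol: a move of 1.2 kcal/mol.

Among 163 counted pairs that 135 reactions of the class form, the median size of a barrier's move is 0.5 kcal/mol, that of a gap's move 0.4 kcal/mol; 1.0 kcal/mol or less is the move of eight gaps in ten; where the gap is called in the gas phase, in 91 pairs, the order holds in the conductor-like model of acetonitrile in 85, turns in none and is too close to call in 6; this pair is one of those counted.

For a further pair of this class, the gap in the gas phase carries over to the conductor-like model of acetonitrile as it is, within 1.0 kcal/mol in eight cases of ten; the barriers themselves move somewhat further: 0.5 kcal/mol in the median against 0.4 kcal/mol, less than twice as far; these numbers are on the change of medium alone, not on how true the continuum model is.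

Worked on this pair: a move of 1.2 kcal/mol, beyond the allowance of 1.0 kcal/mol; and the order stands: the lower barrier is the chloro member's in the gas phase and in the conductor-like model of acetonitrile.

How often such an estimate holds was counted on some computed cases of the class; for further cases it may hold less often.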